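`C[C:4](C)([OH:6])/[C:9](O)=[CH:7]/O`

What happens to the atoms in this step, and what barrier does it carry?

The ring of four atoms in which the bonds change at the saddle point is made up of C4, C9, C7 and O6, in this reaction: `C[C:4](C)([OH:6])/[C:9](O)=[CH:7]/O>>C[C:4](C)=[C:9](O)[CH:7](O)[OH:6]`. Sorted by what happens to the bonds, this step stands with steps that start from one molecule, from two public data sets, recomputed at one level, in which likewise a carbon-oxygen bond forms, a carbon-oxygen bond breaks, a carbon-carbon single bond becomes a double bond and a carbon-carbon double bond becomes a single bond. The sorting looks at the changing bonds and at which of them share an atom, at nothing beyond in the molecule; the members hold up to 10 non-hydrogen atoms.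

Start with the reactant and read it along its chain of three carbons, C4, C9 and C7. It is a single neutral molecule with three hydroxyl groups, each on a carbon of its own. C4 is a saturated carbon: it bears two methyl groups and the hydroxyl group whose oxygen is O6, and its fourth bond goes to C9. C9 bears a hydroxyl group and is joined to C7 by the one double bond of the molecule. C7 bears one hydrogen and the third hydroxyl group. Both ends of that double bond therefore carry oxygen, and the oxygen on C4 stands one carbon away from it.

Now the changes. O6 is the atom that changes its carbon partner: C4-O6 breaks and C7-O6 forms. Between the carbons, C9-C7 drops to a single bond and C4-C9 rises to a double bond.

The product is an isomer of the reactant. Its new double bond has two methyl groups at C4 and a hydroxyl group at C9, and C7 now bears two hydroxyl groups beside its hydrogen.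

In this class one molecule passes through the saddle point; its barriers here are measured from the minimum at the reactant end of the path, at B3LYP-D3(BJ)/def2-SVP, on that level's own geometries and harmonic frequencies, the gas ideal at 1 atm, 298.15 K. To reach a free energy of activation the electronic barrier is corrected for zero-point energy, for thermal enthalpy and, through minus the temperature times its change, for entropy. This step's barrier is 64.7 kcal/mol in electronic energy and 62.1 kcal/mol in free energy: a correction of -2.6 kcal/mol. -0.2 kcal/mol is the entropy term by itself: translation and nearly all rotation of the single molecule carry through to the saddle point unchanged. Over 284 counted steps of the class: a median correction of -2.2 kcal/mol, -3.3 kcal/mol to -0.7 kcal/mol for four in five; this step's correction lies inside that range. With 2.2 kcal/mol taken off, the electronic barrier met the barrier in free energy within 1.5 kcal/mol in at least four of five counted steps; the same serves for a further step of the class. Here: 64.7 kcal/mol less 2.2 kcal/mol leaves 62.5 kcal/mol, against 62.1 kcal/mol computed: 0.4 kcal/mol apart, inside the margin.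

How often such an estimate holds was counted on some computed cases of the class; for further cases it may hold less often.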